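Notes on this step, for later. Start at the reactant end, where nothing has changed yet and two separate molecules are in play: the sulfine `C/C(=[S+]\[O-])C1OCCO1` and the alkyne `C#CCC#N`. The whole step as drawn is `C/[C:1](C1OCCO1)=[S+:7]\[O-:8].N#CC[C:9]#[CH:3]>>C[C@:1]1(C2OCCO2)[S:7][O:8][CH:3]=[C:9]1CC#N`. The step drawn here, read from left to right, is a 1,3-dipolar cycloaddition of a sulfine (a thiocarbonyl oxide) to an alkyne. This sulfine has two forms, and this step starts from the one with the larger group on carbon across from the oxygen; its barrier and reaction energy count from that form alone.

Reading the left side. C1 carries a methyl group and a five-membered ring with two oxygens, attached through the ring carbon that lies between those oxygens. C1 is double-bonded to S7. S7 carries the formal plus charge, and O8, bonded to S7, carries the formal minus charge. In the alkyne, C3 is the end carbon with its hydrogen and C9 is the inner carbon. C9 holds a methylene group, and the cyano group sits on that methylene. C9-C3 is drawn as a triple bond.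

Now the right side. Two bonds form: C1-C9 and O8-C3. C1-S7 drops to a single bond. C9-C3 is drawn as a double bond here, and S7 and O8 carry no formal charge. The drawn product has a ring of five atoms, running C1, S7, O8, C3, C9. C1 has four different neighbours there: the methyl group, the ring with two oxygens, S7 and C9.

Conventions for these notes: unless something else is named, an energy here is an electronic energy at B3LYP-D3(BJ)/def2-SVP in the gas phase and a barrier is counted from the complex of the two partners. Also, by bond order is meant the Wiberg bond order in the IAO basis, by charge the IAO charge.

How high is the climb to the transition state? The computed climb comes out as a 24.2 kcal/mol barrier in electronic energy above the complex of the two partners at B3LYP-D3(BJ)/def2-SVP in the gas phase. Beside it stands a 32.0 kcal/mol barrier in electronic energy above the complex of the two partners at ωB97M-V/def2-TZVP//B3LYP-D3(BJ)/def2-SVP in the gas phase.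

Where does the transition state lie? The transition state lies at 39% of the stretch of the path in which the bonds change. Early or late is judged here by the bond orders: on average the two forming bonds have come 32% of their way at the transition state (early under 40%, late over 60%), which makes it early; the place on the way, in per cent of the stretch, is a second measure. The path runs in one stage.

Next, the atoms of the two new bonds: C1 with C9, and O8 with C3. How do C1-C9 and O8-C3 stand at the midpoint of the stretch? At 50% of the stretch of the path in which the bonds change, the electronic energy at B3LYP-D3(BJ)/def2-SVP in the gas phase is 21.6 kcal/mol above the complex of the two partners, with C1-C9 at 2.12 Å (bond order 0.50), O8-C3 at 1.98 Å (0.50).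

C1 keeps S7 as a neighbour, and O8 keeps its bond to S7 in the drawn product.

And how do C1-C9 and O8-C3 stand at the outer edge of that stretch? At 100% of that stretch the energy is -38.4 kcal/mol, with C1-C9 at 1.61 Å (bond order 0.94), O8-C3 at 1.40 Å (1.04). At 100% of that stretch the path is not yet at its end: the energy there lies 16.3 kcal/mol above the minimum at the product end of the path. In the calculation the step has a -54.7 kcal/mol reaction energy in electronic energy between the minima at the two ends of the path at B3LYP-D3(BJ)/def2-SVP in the gas phase. Oxidised sulfur needs a larger basis than def2-SVP. With the geometries unchanged, a better level, ωB97M-V/def2-TZVP, gives this step a reaction energy of -46.2 kcal/mol.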